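`Cc1ccc([N+:4]([BH3-:9])=[CH2:8])cc1`

H9-C8 has to be made and B9-H9 has to be broken in `Cc1ccc([N+:4]([BH3-:9])=[CH2:8])cc1>>Cc1ccc([N:4]([BH2:9])[CH3:8])cc1`. The step drawn here, read from left to right, is a hydride shift from boron to carbon in the Lewis adduct of a borane and an imine. The step starts from the Lewis adduct of the borane and the imine, and the B-N bond stays; the saddle point and the path are computed here for that adduct alone, in the gas phase. The reactant is a single molecule with formal charges of opposite sign on two neighbouring atoms. N4 carries the formal positive charge and three substituents: an aryl ring, B9 through a single bond, and C8 through a double bond. The aryl ring is a benzene ring with a methyl group para to N4. C8 is a terminal methylene carbon, bearing two hydrogens and no other substituent. B9 carries the formal negative charge and bears N4 and three hydrogens, one of which is H9. The drawn path from H9 to C8 runs through B9 and N4, and H9 and C8 share no bond in the reactant. As drawn, C8-N4 drops to a single bond. The product is new in three places: C8 is now a methyl carbon bearing the former H9, B9 bears two hydrogens and no formal charge, and N4 carries no formal charge. Counted from the reactant at its lowest located minimum: electronic energies, gas phase, geometries from B3LYP-D3(BJ)/def2-SVP throughout. +0.3 kcal/mol: by so much this step's barrier moves from B3LYP/def2-SVP, 26.9 kcal/mol, to B3LYP-D3(BJ)/def2-SVP, 27.2 kcal/mol. In its class the 108 steps computed alike have a median move of 0.0 kcal/mol; eight of ten moves range from -0.5 kcal/mol to +0.6 kcal/mol: this step lies inside that span. The class's median move is small, 0.0 kcal/mol, so it is the allowance that counts; the B3LYP-D3(BJ)/def2-SVP barrier of a next step computed alike is estimated from its B3LYP/def2-SVP barrier by adding the class's median, and 0.6 kcal/mol is the allowance: it held in eight of ten or more of these steps. Before anything is added, this step's two barriers stand 0.3 kcal/mol apart; the class's median added gives a sum of 26.9 kcal/mol, 0.3 kcal/mol away: within the allowance. The 108 steps counted include this step.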